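Let us begin with what the forecaster had on the board and what it lacked. It had the two drawn molecules, the list of bonds that change, the level and the medium. It had no energy, no distance and no bond order from any calculation.

We write the reaction once, with labels: `Cl[C:5]#[N+:4][O-:6].CC(C)OC(=O)[CH:8]=[CH2:9]>>CC(C)OC(=O)[C@H:8]1[O:6][N:4]=[C:5](Cl)[CH2:9]1`. To fix the names, partner A is `[O-:6][N+:4]#[C:5]Cl`, which bears N4, C5 and O6, and partner B is `[CH2:9]=[CH:8]C(=O)OC(C)C`, which bears C8 and C9. In partner A a chlorine sits on C5, the nitrogen N4 carries the formal positive charge and O6 the formal negative one. In partner B the isopropyl ester group sits on C8, and C9 is the methylene end of the alkene. Two bonds form, C5-C9 and O6-C8, and the atoms C5, N4, O6, C8 and C9 end up in the five-membered ring of the product `CC(C)OC(=O)[C@@H]1CC(Cl)=NO1`.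

Now the forecaster's line of thought. The forecaster pictured a single transition state with no intermediate on the way. The forecaster reasoned that the chlorine makes C5 the electrophilic end of partner A, so that this molecule would react mainly through its carbon. The forecaster thought that the ester group polarises the alkene, and mistook C9, the exposed end, for the nucleophilic end, though the ester makes it the electrophilic one. The contact of C5 with C9 was therefore expected to be the tighter one. The contact of O6 with C8 was expected to be longer and weaker, since the forecaster judged O6 the less reactive end and C8 the less accessible carbon. On the energy, the forecaster argued that both molecules are poor in electrons, so that neither orbital pairing would stand out. The climb should then be moderate, in the forecaster's view. For the s-cis arrangement it expected some help from conjugation through the ester. Finally the forecaster inferred that both new contacts would still be long against their final values, so the saddle point should look like the reactants.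

We turn to the computed geometry, in which the reacting atoms form a ring of five atoms at the saddle point, with the ester carbonyl group turned s-cis to the reacting C8-C9 double bond. The carbon-carbon contact comes up on the board as a C5-C9 distance of 2.25 Å at the transition state, against a C5-C9 distance of 1.50 Å at the product end of the path. On this distance, the blind forecast of 2.17 Å for C5-C9 at the transition state is 0.08 Å shorter than the calculated value and counts as a hit. The oxygen end of partner A stands at an O6-C8 distance of 2.48 Å, and the finished ring has an O6-C8 distance of 1.46 Å at the product end of the path. The blind forecast of 2.45 Å for O6-C8 at the transition state is 0.03 Å shorter than the calculated value and counts as a hit.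

How high is the climb? A word on conventions before we write an energy: energies are given in electronic energy at ωB97M-V/def2-TZVP//B3LYP-D3(BJ)/def2-SVP in the gas phase, unless something else is named, and a barrier is counted from the separated molecules. The optimised saddle point corresponds to a barrier in electronic energy above the separated molecules at ωB97M-V/def2-TZVP//B3LYP-D3(BJ)/def2-SVP in the gas phase that comes to 6.1 kcal/mol. For the height, then, the blind forecast of 11.0 kcal/mol for the barrier in electronic energy above the separated molecules at ωB97M-V/def2-TZVP//B3LYP-D3(BJ)/def2-SVP in the gas phase lies 4.9 kcal/mol over the calculated value. On the far side of the saddle point the calculation gives a reaction energy in electronic energy between the separate, relaxed molecules of the two sides at ωB97M-V/def2-TZVP//B3LYP-D3(BJ)/def2-SVP in the gas phase that comes to -58.2 kcal/mol.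

The orbital energies belong next to that number, so we note them as well. Partner A has the HOMO of partner A at -7.2 eV at B3LYP-D3(BJ)/def2-SVP and partner B has the LUMO of partner B at -1.4 eV at B3LYP-D3(BJ)/def2-SVP. Of the two pairings, the gap from the HOMO of partner B to the LUMO of partner A at B3LYP-D3(BJ)/def2-SVP, 7.2 eV, is larger than the gap from the HOMO of partner A to the LUMO of partner B at B3LYP-D3(BJ)/def2-SVP, 5.8 eV. At this level the two pairings lie further apart than the forecaster expected when it guessed that neither would stand out.

What remains is how far the bonding has come at the saddle point. For that we need one more convention: charges are IAO charges and bond orders are Wiberg bond orders in the IAO basis, at B3LYP-D3(BJ)/def2-SVP. Between the two molecules, the bond order of C5-C9 at the transition state, 0.25, is larger than that of O6-C8, 0.15. Counted as progress, C5-C9 has made 25% of its change in bond order at the transition state, and O6-C8 has made 17% of its change in bond order. The bonds inside the two molecules show a C5-N4 bond order of 2.07, a C9-C8 bond order of 1.68 and an O6-N4 bond order of 1.44. As a single figure for the new bonds, on average the two forming bonds stand at 21% of their change in bond order. As for the place of the saddle point on the path, the blind forecast that the transition state would be early holds: the saddle point is early.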